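Good, let us begin with the drawing on the board: `C/[N+:3]([O-:6])=[CH:1]/c1cccs1.CO[CH:4]=[CH2:9]>>CO[C@H:4]1[C@@H:1](c2cccs2)[N:3](C)[O:6][CH2:9]1`. What sits on the reacting atoms? C1 carries a hydrogen and a thiophene ring, and it is double-bonded to N3. N3 carries a methyl group and a formal positive charge, and O6, bonded to N3, carries a formal negative charge. On the other partner, C4 carries a methoxy group, and C9 is a methylene end.

As drawn, from left to right, this step is a 1,3-dipolar cycloaddition of a nitrone to an alkene.

Which bonds change as drawn? Two bonds form, C1-C4 and O6-C9, and a ring of five atoms closes. C1-N3 drops to a single bond, and C4-C9 drops to a single bond. The saddle point we are discussing has the exo shape, with methoxy as the reference group.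

Now for your questions. How high is the barrier of this step? And when somebody asks for that barrier, which number do you quote?

Before we quote anything, fix the convention: unless something else is named, barriers are counted from the complex of the two partners and given in electronic energy, in the gas phase, at ωB97M-V/def2-TZVP//B3LYP-D3(BJ)/def2-SVP. Where do you start? With the saddle point itself, where the calculation gives a 30.0 kcal/mol barrier at ωB97M-V/def2-TZVP//B3LYP-D3(BJ)/def2-SVP in the gas phase, in electronic energy, above the complex of the two partners.

What comes next on the ladder? The next rung holds a 30.4 kcal/mol barrier at ωB97M-V/def2-TZVP//B3LYP-D3(BJ)/def2-SVP in the gas phase, in electronic energy with zero-point energy, above the complex of the two partners. Seen as a shift, the barrier, counted from the complex of the two partners, moves by 0.4 kcal/mol when electronic energy with zero-point energy takes the place of electronic energy at B3LYP-D3(BJ)/def2-SVP in the gas phase: the two values count as about the same.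

And the rung after that? There you meet a 29.1 kcal/mol barrier at ωB97M-V/def2-TZVP//B3LYP-D3(BJ)/def2-SVP in the gas phase, in enthalpy, above the complex of the two partners. As a shift, the barrier, counted from the complex of the two partners, moves by 0.9 kcal/mol when enthalpy takes the place of electronic energy at B3LYP-D3(BJ)/def2-SVP in the gas phase: the two values count as about the same.

Free energy is next, and the harmonic treatment gives a 33.4 kcal/mol barrier at ωB97M-V/def2-TZVP//B3LYP-D3(BJ)/def2-SVP in the gas phase, in free energy (harmonic, 1 atm), above the complex of the two partners. Seen as a shift, the barrier, counted from the complex of the two partners, rises by 3.4 kcal/mol when free energy (harmonic, 1 atm) takes the place of electronic energy at B3LYP-D3(BJ)/def2-SVP in the gas phase.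

What about the low modes? Treating them after Grimme yields a 32.2 kcal/mol barrier at ωB97M-V/def2-TZVP//B3LYP-D3(BJ)/def2-SVP in the gas phase, in free energy (low modes after Grimme, 1 atm), above the complex of the two partners.

One choice remains, the standard state. The standard state of a free energy is the fixed concentration of each dissolved species to which that free energy is referred. On this footing you read a 33.4 kcal/mol barrier at ωB97M-V/def2-TZVP//B3LYP-D3(BJ)/def2-SVP in the gas phase, in free energy (harmonic, 1 M), above the complex of the two partners. With the low modes after Grimme, you read a 32.2 kcal/mol barrier at ωB97M-V/def2-TZVP//B3LYP-D3(BJ)/def2-SVP in the gas phase, in free energy (low modes after Grimme, 1 M), above the complex of the two partners.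

So where does the step lead? The step has a -6.8 kcal/mol reaction energy at B3LYP-D3(BJ)/def2-SVP in the gas phase, in electronic energy, between the minima at the two ends of the path. It also has a -14.0 kcal/mol reaction energy at ωB97M-V/def2-TZVP//B3LYP-D3(BJ)/def2-SVP in the gas phase, in electronic energy, between the minima at the two ends of the path.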